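In `[OH+]=C([C:3](F)=[CH2:5])[C:2](F)=[CH2:6]>>OC1=[C:2](F)[CH2:6][CH2:5][C+:3]1F`, the bond to be made is C5-C6, C5-C3 drops to a single bond and C2-C6 drops to a single bond. As drawn, from left to right, this step is a Nazarov cyclisation.

The reactant `[CH2:5]=[C:3](F)C(=[OH+])[C:2](=[CH2:6])F` is a cation built on an open chain of five carbon atoms. Its central carbon carries no label and no hydrogen; it is double-bonded to an oxygen atom, and that oxygen bears one hydrogen and the formal positive charge. This central carbon is also bonded to C3 and to C2, and the two arms of the chain are identical as drawn. C3 carries one fluorine atom and is double-bonded to the methylene end C5. C2 likewise carries one fluorine atom and is double-bonded to the methylene end C6. The two methylene ends, C5 and C6, bear two hydrogen atoms each, and they are the ends of the chain that have to meet. The reacting atoms therefore fall into two kinds as drawn: two fluorine-bearing carbons next to the central carbon, and two unsubstituted termini.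

The product `OC1=[C:2](F)[CH2:6][CH2:5][C+:3]1F` contains a new five-membered carbon ring. C5 and C6 are now two adjacent methylene groups joined by the new bond. C2 keeps its fluorine atom and is double-bonded to the central carbon, which bears a neutral hydroxyl group. C3 keeps its fluorine atom and carries the formal positive charge. No atom joins or leaves, and reactant and product are isomeric cations, each with one formal positive charge.

Electronic energies in the gas phase, barriers from the reactant at its lowest located minimum; both levels on geometries from B3LYP-D3(BJ)/def2-SVP. 21.1 kcal/mol at M06-2X/def2-TZVP, 19.9 kcal/mol at ωB97M-V/def2-TZVP: this step's barrier moves by -1.2 kcal/mol between the two. Its class, 130 steps computed alike, has a median of -0.7 kcal/mol for that change, with eight of ten from -1.4 kcal/mol to -0.2 kcal/mol: this step lies inside that span. Add the class's median to a barrier at M06-2X/def2-TZVP: in eight of ten or more of these steps the sum lay within 0.7 kcal/mol of the barrier at ωB97M-V/def2-TZVP; on a next step of the class allow for as much. For this step the sum is 20.4 kcal/mol and the barrier at ωB97M-V/def2-TZVP 19.9 kcal/mol: 0.5 kcal/mol apart, within the allowance; without the median added the miss is 1.2 kcal/mol; this step is itself among the 130 steps counted.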